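Read the groups off the drawing: `CC(n1cc(c2c1ncc(c2)/[CH:5]=[N:4]\c1ccc(F)cc1)C#N)(C)C.[C:7](=O)([OH:11])[C@H]1[N:10](CCC1)/[CH:3]=[CH:8]/C>>[CH:3](=[N+:10]1\[C@@H](CCC1)[C:7]([O-:11])=O)/[C@@H:8](C)[C@@H:5]([NH:4]c1ccc(F)cc1)c1cnc2c(c1)c(cn2C(C)(C)C)C#N`. C5 is an imine carbon; it bears one hydrogen and the fused ring system that carries the cyano group and the tert-butyl group. N4, its double-bond partner, bears a fluorophenyl ring. On the other molecule, C8 bears a methyl group and is double-bonded to C3, and C3 sits on N10 of the proline ring. The carbon next to N10 in that ring bears the carboxylic acid, with H11 on O11.

What happens here is an addition of a proline enamine to an imine.

Which bonds change? C5-C8 forms, N4-H11 forms and H11-O11 breaks. C3-C8 drops to a single bond, N10-C3 turns into a double bond and C5-N4 becomes single. In the product N10 carries a positive formal charge and O11 a negative one.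

How high should the barrier be? From the structures one would expect C5 to be fairly electrophilic. The forecaster reasoned that the enamine should be a strong donor. It reasoned that attraction within the pre-organized pair should offset much of the intrinsic barrier. It expected charge separation in the gas phase to raise the saddle point somewhat. The forecaster concluded that the saddle point should lie above the separated molecules.

What should the product cost? The forecaster reasoned that a new carbon-carbon sigma bond in place of a carbon-nitrogen pi bond should be favorable. It expected the zwitterion to be costly in the gas phase. It thought that close contact between carboxylate and iminium should relieve that cost. The forecaster concluded that the step should release energy on balance.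

Now the height itself. Here values are gas-phase electronic energy, counted from the isolated molecules, save where noted. OrbMol v2 (a neural network potential) provided the energies and geometries. The calculation returns a barrier of 8.0 kcal/mol, in electronic energy, above the separated molecules. The blind forecast of 4.0 kcal/mol for the barrier in electronic energy above the separate molecules lies 4.0 kcal/mol under the calculated value. One initial conformer stands behind the barrier.

Does the kind of energy matter? The treatment of low modes after Grimme gives each vibration an entropy between that of a harmonic oscillator and that of a free rotor, closer to the rotor the softer the vibration, while zero-point energy and enthalpy stay harmonic. In free energy the saddle point stands at a barrier of 25.6 kcal/mol, in free energy (298 K, 1 atm, low modes after Grimme), above the separate molecules. Free energy in place of electronic energy lifts the barrier from the separate molecules by 17.6 kcal/mol.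

Does the zero matter? The two partners can also be taken as they lie in contact. From the partners' complex the electronic barrier is 14.9 kcal/mol higher than from the separate molecules. The saddle point then shows a barrier of 22.9 kcal/mol, in electronic energy, above the two partners' complex. Beside it stands a barrier of 24.7 kcal/mol, in free energy, above the complex of both partners.

Now the product side. This step shows a -13.0 kcal/mol reaction energy, in electronic energy, between the separate, relaxed molecules of the two sides. The blind guess of -12.0 kcal/mol for the reaction energy in electronic energy between the isolated, relaxed molecules of the two sides lies 1.0 kcal/mol over the calculated value. The step also shows a 1.9 kcal/mol reaction energy, in electronic energy, from one end of the path to the other (from the complex, not from the separated molecules). The potential was fitted to ωB97M-V in def2-TZVPD. The energy of the saddle point was lowered by three tenths of a kcal/mol, a shift fitted to DFT on similar steps. Zero-point energy is missing from the electronic energies, and a hydrogen moves in this step. A hydrogen bond that is not drawn joins the former H11 to a carbonyl oxygen of the propanal proline enamine at the end.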